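What can be read off the drawing before any number is asked for? The reactant `O[C@@H:4]1[C@@H:2]2[O:5]C[C@@H:7]21` holds a three-membered ring of C4, C2 and C7. C4 carries a hydroxyl group. C2 is bonded to O5, and O5 is linked through a methylene carbon to C7, so a four-membered ring shares an edge with the three-membered one. In the product `O/[CH:4]=[CH:7]\C[O+:5]=[CH-:2]` C2 keeps O5 as its one heavy-atom neighbour. C4-C2 breaks and C7-C2 breaks. C4-C7 rises to a double bond, with the hydroxyl group still on C4, and O5-C2 gains double-bond character. The reacting atoms at the transition state make up a ring of three.

What would one guess from this alone? The forecaster reasoned that trading two single bonds for one double bond and a divalent carbon should be costly. It reasoned that the opening of both small rings and the oxygen next to C2 should soften that cost, and on this it based its guess for the barrier. The forecaster thought that a product with a divalent carbon should put the transition state late. On the sequence, the forecaster argued that C7-C2 belongs to both rings and should therefore lengthen before C4-C2. It expected all of this to happen in one stage over a single transition state.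

A sceptic needs conventions before trusting any figure. On the energies, barriers are counted from the minimum at the reactant end of the path; unless something else is named they are given in electronic energy, in the gas phase, at B3LYP-D3(BJ)/def2-SVP. On the bonds, by bond order is meant the Wiberg bond order in the IAO basis, by charge the IAO charge.

Now to the path itself, starting on the climb, where the thing to look at is the pair of bonds that hold C2 in the small ring. The calculation gives a point there: 23% into the stretch of the path in which the bonds change, the electronic energy at B3LYP-D3(BJ)/def2-SVP in the gas phase stands at 40.0 kcal/mol above the minimum at the reactant end of the path; C4-C2 is 1.81 Å long (bond order 0.72), C7-C2 is 1.85 Å long (0.79).

Where on this stretch is the top? According to the calculation, the transition state lies at 57% of the stretch of the path in which the bonds change. On that question, the blind forecast that the transition state would be late holds: judged by how far the bond changes have come, the transition state is late.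

How high is the top? The calculation gives a 56.0 kcal/mol barrier in electronic energy above the minimum at the reactant end of the path at B3LYP-D3(BJ)/def2-SVP in the gas phase. A second treatment on the same geometries gives a 57.7 kcal/mol barrier in electronic energy above the minimum at the reactant end of the path at ωB97M-V/def2-TZVP//B3LYP-D3(BJ)/def2-SVP in the gas phase. Held against the path's own value, the blind forecast of 38.0 kcal/mol for the barrier in electronic energy above the minimum at the reactant end of the path at B3LYP-D3(BJ)/def2-SVP in the gas phase came out 18.0 kcal/mol too low.

Which of the two bonds at C2 goes ahead of the other? Each bond has its own marker in the calculation: C4-C2 reaches half of its change at 40% of the stretch of the path in which the bonds change, and C7-C2 reaches half of its change at 52% of that stretch. On the sequence, the blind forecast that C7-C2 would change before C4-C2 along the path has the numbers leaning against it: the halfway markers put C4-C2 ahead, though not by enough on every measure for a firm call.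

Is there any pause between the two breakings? On the shape of the path, the forecast that the path would run in one stage holds: along the path the bonds change in one stage.

What remains to be checked is the far end of the stretch, where one asks what is still left of the two bonds to C2 and where the energy stands. The calculation gives the closing point: 99% into the stretch of the path in which the bonds change, the electronic energy at B3LYP-D3(BJ)/def2-SVP in the gas phase stands at 46.0 kcal/mol above the minimum at the reactant end of the path; C4-C2 is 2.70 Å long (bond order 0.04), C7-C2 is 2.50 Å long (0.07).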